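`C/[N+:3]([O-:8])=[CH:6]/C1CC1.CO[CH:9]=[CH2:1]`

Both reactions use the same alkene, `[CH2:1]=[CH:9]OC`, with its methoxy group on C9 and a methylene end at C1. Both dipoles carry a methyl group on N3, and O8 is bound to N3. In both, two bonds form, C6-C1 and O8-C9, and a ring of five atoms closes. C6-N3 drops to a single bond, and so does C1-C9. Both calculations follow the exo transition state.

The cyclopropyl member is drawn as `C/[N+:3]([O-:8])=[CH:6]/C1CC1.CO[CH:9]=[CH2:1]>>CO[C@@H:9]1[O:8][N:3](C)[C@H:6](C2CC2)[CH2:1]1`, the methyl member as `C/[CH:6]=[N+:3](/C)[O-:8].CO[CH:9]=[CH2:1]>>CO[C@H:9]1[O:8][N:3](C)[C@@H:6](C)[CH2:1]1`. The one difference is the group on C6. C6 gains a bond in this step, C6-C1, which puts the change directly on a reacting atom.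

What has to be known? Does the swap shift the barrier at all, and in which direction? Does a group on C6 leave its mark on C6-C1, the bond at its own carbon? Does O8-C9, at the other end of the dipole, register anything?

Energies come in at this point, and their terms need fixing: unless something else is named, an energy here is an electronic energy at ωB97M-V/def2-TZVP on geometries from B3LYP-D3(BJ)/def2-SVP in the gas phase and a barrier is counted from the separated molecules. The cyclopropyl member has a barrier for the cyclopropyl member of 12.3 kcal/mol in electronic energy above the separated molecules at ωB97M-V/def2-TZVP//B3LYP-D3(BJ)/def2-SVP in the gas phase. The methyl member has a barrier for the methyl member of 13.3 kcal/mol in electronic energy above the separated molecules at ωB97M-V/def2-TZVP//B3LYP-D3(BJ)/def2-SVP in the gas phase. Set side by side, the barrier in electronic energy above the separated molecules at ωB97M-V/def2-TZVP//B3LYP-D3(BJ)/def2-SVP in the gas phase of the cyclopropyl member lies 1.1 kcal/mol below that of the methyl member.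

A barrier alone leaves open what the saddle point looks like, and a careful reader asks about the structure next. Progress along a bond needs a measure: by bond order is meant the Wiberg bond order in the IAO basis, at B3LYP-D3(BJ)/def2-SVP. Has the swap altered the length of C6-C1, the bond on the changed carbon? Does O8-C9 answer in kind? How evenly do the two forming bonds progress? The two members are about the same in the C6-C1 distance, the O8-C9 distance, the mean share of their change in bond order that the two forming bonds have made and the synchronicity, all at the transition state.

Where on the path does the saddle point sit? The transition state is early in both members.

That leaves the far end of the step, with the ring closed. How do the two products compare with their separated molecules? The reaction energy in electronic energy between the separate, relaxed molecules of the two sides at ωB97M-V/def2-TZVP//B3LYP-D3(BJ)/def2-SVP in the gas phase for the methyl member, -36.6 kcal/mol, is higher than that for the cyclopropyl member, -37.7 kcal/mol.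

One check remains for the sceptic: what becomes of the gap between the barriers when the energies come from the geometry calculation itself? The barrier in electronic energy above the separated molecules at B3LYP-D3(BJ)/def2-SVP in the gas phase for the methyl member, 7.8 kcal/mol, and that for the cyclopropyl member, 7.3 kcal/mol, are about the same.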